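We have two dienes on the board, `C=CC(=C)Br` and `C=CC(=C)C`, and each meets the same aldehyde, `O=CC1CC1`. With labels, we write the bromo member as `Br[C:2]([CH:5]=[CH2:8])=[CH2:9].C1CC1[CH:6]=[O:3]>>Br[C:2]1=[CH:5][CH2:8][C@H:6](C2CC2)[O:3][CH2:9]1`. The methyl member carries the same labels. The diene carbons run C9, C2, C5, C8, and the carbonyl pair is C6 and O3, with a cyclopropyl ring on C6. Two bonds form, C8-C6 and C9-O3, so a six-membered ring closes. C5-C2 rises to a double bond, while C8-C5, C2-C9 and C6-O3 each drop to a single bond.

One thing differs: the group on C2, bromine in one member and a methyl group in the other. C2 forms no new bond of its own. It sits directly next to C9, an atom that gains a bond, and C8 lies beyond C5, at the other end of the diene.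

What does this swap do to the barrier? Does anything change at C9-O3, the new bond beside the group? And at C8-C6, the new bond at the remote end? Where does the step end?

As the convention for the board, barriers are counted from the separated molecules; unless something else is named they are given in electronic energy, in the gas phase, at ωB97M-V/def2-TZVP//B3LYP-D3(BJ)/def2-SVP. Turning to the barrier itself, from the methyl member to the bromo member the barrier in electronic energy above the separated molecules at ωB97M-V/def2-TZVP//B3LYP-D3(BJ)/def2-SVP in the gas phase goes down by 1.3 kcal/mol, from 30.6 kcal/mol to 29.3 kcal/mol.

Now we look at the two transition states, where the reacting atoms form a ring of six atoms, endo in both members. One word on terms: charges are IAO charges and bond orders are Wiberg bond orders in the IAO basis, at B3LYP-D3(BJ)/def2-SVP. The optimised structures show lengths of 2.06 Å for C8-C6 and 1.97 Å for C9-O3 at the transition state of the bromo member. Beside that stand lengths of 2.05 Å for C8-C6 and 2.02 Å for C9-O3 at the transition state of the methyl member.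

We begin at the atom next to the group, with the new bond at C9. C9-O3 at the transition state of the methyl member, 2.02 Å, is longer than that bond at the transition state of the bromo member, 1.97 Å.

Now the remote bond, along with the charges on the four atoms that take part in the new bonds. The two members are about the same in the C8-C6 distance, the charge on C8, the charge on C9, the charge on C6 and the charge on O3, all at the transition state.

How far along the path does each saddle point stand? In the calculation, the transition state is central in both members.

The step ends at the rings `Br[C:2]1=[CH:5][CH2:8][C@H:6](C2CC2)[O:3][CH2:9]1` and `C[C:2]1=[CH:5][CH2:8][C@H:6](C2CC2)[O:3][CH2:9]1`, each with its group on C2. The reaction energy in electronic energy between the separate, relaxed molecules of the two sides at ωB97M-V/def2-TZVP//B3LYP-D3(BJ)/def2-SVP in the gas phase for the methyl member, -24.7 kcal/mol, and that for the bromo member, -25.5 kcal/mol, are about the same.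

Finally we return to the barrier question with the energies from the geometry optimisation: the barrier in electronic energy above the separated molecules at B3LYP-D3(BJ)/def2-SVP in the gas phase for the methyl member, 25.4 kcal/mol, and that for the bromo member, 24.4 kcal/mol, are about the same.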